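What could the forecaster see, and what stayed hidden? It had the drawn structures, the list of bonds that change, and the question. It had no energy, no length and no bond order from any calculation.

What do the structures say by themselves? The reactant `N#[C:1][c:5]1[n:6]cc[nH:4]1` is a five-membered ring with two nitrogen atoms, and its ring carbon C5 carries a cyano group through C1. The product `N#[C:1][NH:4]C=C[N+:6]#[C-:5]` is an open chain. C1-N4 forms, C1-C5 breaks, and C5-N4 breaks, so the cyano carbon moves from C5 to the neighbouring N4 and the ring opens at that edge. C1, C5 and N4 are the three reacting atoms, and they make a ring of three atoms at the transition state. In the product C5 is the terminal carbon of an isocyanide group and bears a formal negative charge, with N6 formally positive.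

How high did the forecaster expect the climb to be? The forecaster reasoned that the stabilisation of the ring would have to be given up before the bridged arrangement could be reached. It thought the cyano group would migrate poorly, since its carbon has no lone pair to help. The forecaster argued that N4 would be a reluctant partner, because it already carries a hydrogen and shares in the delocalisation of the ring. Some help from the pi system of the cyano group was expected, but the forecaster judged that it would fall short of easing the step. A barrier above the usual pericyclic values was therefore expected.

Where on the path did it expect the saddle point? The forecaster held that the product would lie high above the reactant, so the transition state should look like the product. It expected C5-N4 to be largely broken there. The new bond C1-N4 should, in the forecaster's view, be advanced yet still stretched beyond a normal single bond.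

What geometry does the calculation give? The saddle point shows C1-N4 at 1.73 Å and C1-C5 at 1.53 Å and C5-N4 at 2.21 Å at the transition state. For reference, the ring starts with C5-N4 measuring 1.38 Å at the reactant end of the path and C1-C5 measuring 1.42 Å, and the chain ends with C1-N4 measuring 1.34 Å at the product end of the path. The calculation also finds a single imaginary frequency of 555i cm-1.

How far has each bond gone? A word on definitions: bond orders are Wiberg bond orders in the IAO basis and charges are IAO charges, at B3LYP-D3(BJ)/def2-SVP. By that count, C5-N4 has made 82% of its change in bond order at the transition state, and C1-N4 has made 47% of its change in bond order. For the third bond, C1-C5 has made 19% of its change in bond order. As an overall figure, on average the three forming and breaking bonds stand at 49% of their change in bond order. On the course of the path, the path has a single stage, and along the path C5-N4 changes before C1-N4.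

Which bond carries the motion across the top? In the calculation, of the stretching of the three forming and breaking bonds in the imaginary mode, C1-N4 makes up 85%.

How high is the barrier? The convention comes with it: unless something else is named, an energy here is an electronic energy at ωB97M-V/def2-TZVP on geometries from B3LYP-D3(BJ)/def2-SVP in the gas phase, and a barrier is counted from the minimum at the reactant end of the path. The calculation gives a barrier of 101.3 kcal/mol in electronic energy above the minimum at the reactant end of the path at ωB97M-V/def2-TZVP//B3LYP-D3(BJ)/def2-SVP in the gas phase. For the step as a whole it gives a reaction energy of 49.0 kcal/mol in electronic energy between the minima at the two ends of the path at ωB97M-V/def2-TZVP//B3LYP-D3(BJ)/def2-SVP in the gas phase.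

What became of the guesses? On the energy, the blind forecast of 72.0 kcal/mol for the barrier in electronic energy above the minimum at the reactant end of the path at ωB97M-V/def2-TZVP//B3LYP-D3(BJ)/def2-SVP in the gas phase came out 29.3 kcal/mol too low. On the place of the saddle point, the blind forecast that the transition state would be late does not hold: the transition state is central. On the new bond, the blind forecast of 1.85 Å for C1-N4 at the transition state came out 0.12 Å too long, which counts as a hit. On the ring bond that opens, the forecast of 2.05 Å for C5-N4 came out 0.16 Å too short.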